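`O=C([NH:7][C@@H:2]1[CH2:1][CH2:9][NH:6][CH2:4][C@H:8]1[CH2:3]N1CCC[C@H](C1)Cc1ccc(cc1)F)Nc1nc(c(C(=O)C)s1)C`

The ring C1-C9-N6-C4-C8-C2 is the part that moves, and it sits inside this molecule: `O=C([NH:7][C@@H:2]1[CH2:1][CH2:9][NH:6][CH2:4][C@H:8]1[CH2:3]N1CCC[C@H](C1)Cc1ccc(cc1)F)Nc1nc(c(C(=O)C)s1)C`

No bond forms or breaks: this is a piperidine ring leaving its chair. N6 lies opposite C2 in the ring and carries H6 as its only substituent. Arms hang off the neighbouring ring carbons C8 and C2: C3 is a methylene on C8 leading to a second saturated nitrogen ring with a fluorophenylmethyl group, and N7 on C2 is a urea nitrogen leading out to a thiazole ring. The energies and coordinates stem from OrbMol v2 (a neural network potential). In the chair, H6 on N6 is axial, C3 on C8 is equatorial and N7 on C2 is equatorial. The ring sets out as a chair and finishes as a twist-boat.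

The forecaster started from the parent saturated amine ring, took its chair-to-twist-boat change as the baseline, and traced the barrier to forcing part of the ring towards eclipsing as the torsions around C8-C2 and its neighbours flattened. The forecaster mistakenly reasoned that flattening the C8-C2 torsion pushed the arms on C8 and C2 towards each other, when it in fact swings these trans-diequatorial arms apart; the supposed crowding added a little to the forecast barrier, though the arms could rotate away and keep the penalty modest. A hydrogen bond from the urea hydrogen on N7 to the tertiary amine beyond C3 probably held in the chair, and the forecaster judged that the twist-boat would weaken it while flexibility preserved much of it. H6 on N6 was taken as the slightly poorer orientation with little steric weight, and starting from it seemed to trim the cost very slightly. The forecaster also wondered whether the lone pair on N6 gained a weak contact with the urea in the twist-boat, offsetting some of the strain. Overall, the forecaster settled on values just above the parent's, with the product remaining a shallow minimum.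

Now for the calculation. The scale is gas-phase electronic energy, from the starting form. The search located a saddle point 11.1 kcal/mol above the start. The path started from a single initial conformer. The guess for the barrier, 10.8 kcal/mol, turned out 0.3 kcal/mol too low. The end lies 6.0 kcal/mol above the start. The forecast of 5.8 kcal/mol for end minus start turned out 0.2 kcal/mol too low. The twist-boat then faces a barrier of 5.1 kcal/mol for the way back.

A note on the origin of these energies belongs in these notes too. The potential approximates ωB97M-V with def2-TZVPD.

Back to the ring atoms for the geometry. How far does the ring pucker along the path? The total pucker of the ring goes from 0.55 Å in the chair to 0.59 Å in the transition structure and to 0.80 Å in the twist-boat. What happens at N6, the atom carrying H6? The angle sum at N6 reads 350° in the transition state, against about 330° in the chair and about 335° in the twist-boat. One boundary to keep in mind when rereading this page. The opposite chair lies beyond this step and was not computed.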